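What do the two structures show as drawn? The amino member is `C[C:7](/[C:4](N)=[CH:8]\N)=[C:5](/C)N` and the hydroxy member is `C[C:7](/[C:4](N)=[CH:8]\O)=[C:5](/C)N`. In each, four carbons stand in a row, C5, C7, C4 and C8, with double bonds drawn at C7-C5 and at C4-C8. C5 bears a methyl group and an amino group, C7 a methyl group, C4 an amino group. C8 bears one hydrogen and the group that varies.

What has to change? The products are `C[C:7]1=[C:4](N)[CH:8](N)[C:5]1(C)N` and `C[C:7]1=[C:4](N)[CH:8](O)[C:5]1(C)N`. C5-C8 forms, and a ring of four atoms results. C4-C8 drops to a single bond, C7-C5 drops to a single bond, and C4-C7 rises to a double bond.

Where does the varied group sit? It sits on C8, an atom that takes part in the new bond. Everything apart from that group is drawn alike in the two members.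

What would one expect from the structures alone? The forecaster reasoned that an amino group on the terminal carbon gives up its lone pair to the diene more readily than a hydroxy group does. It reasoned that the amino reactant would thus be stabilised more by conjugation, and that this stabilisation would be switched off as C8 turns tetrahedral. The forecaster argued that the stronger donation would also push electron density onto both termini, and that the two would repel each other in the forming bond. The hydroxy member was expected to pay for neither effect to the same degree. The forecaster judged that the difference should stay limited, because the change touches a single terminus.

How are the energies counted? In what comes next, barriers are counted from the reactant as the data set optimised it on its own; unless something else is named they are given in electronic energy, in the gas phase, at B3LYP-D3/TZVP. The energies are the RGD1 data set's own, at B3LYP-D3/TZVP; the set assigned each saddle point to its reaction with a trained classifier and reports no path followed from any of them at a DFT level; bond orders and charges are ours, at B3LYP-D3(BJ)/def2-SVP on the data set's geometries.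

What does the change at C8 do to the barrier? The calculation gives this result: the barrier in electronic energy at B3LYP-D3/TZVP in the gas phase (above the reactant as the data set optimised it on its own) of the hydroxy member lies 2.2 kcal/mol below that of the amino member. On which member has the advantage: the blind forecast that the hydroxy member would have the lower barrier holds: the barrier in electronic energy at B3LYP-D3/TZVP in the gas phase (above the reactant as the data set optimised it on its own) for the hydroxy member, 36.5 kcal/mol, is lower than that for the amino member, 38.7 kcal/mol. On the size of the gap: the blind forecast of 2.0 kcal/mol for the gap by which the hydroxy member would lie below the other, both barriers taken in electronic energy at B3LYP-D3/TZVP in the gas phase (above the reactant as the data set optimised it on its own), came out 0.2 kcal/mol too small, which counts as a hit.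

What does each saddle point look like? For bond orders and charges, the bond orders are of Wiberg's kind, in the IAO basis and the charges are IAO charges, at B3LYP-D3(BJ)/def2-SVP on the data set's geometries. On the position between the two sides, the transition state is central in both members. On the new bond and its other terminus, the two members are about the same in the share of its change in bond order that C5-C8 has made and the charge on C5, all at the transition state.

What charge sits on the carbon that bears the varied group? The calculation finds that the charge on C8 at the transition state of the hydroxy member, -0.04 e, is more positive than that at the transition state of the amino member, -0.13 e.

What does the ring closure cost between the two sides? The calculation finds that the reaction energy in electronic energy at B3LYP-D3/TZVP in the gas phase (between the molecules of the two sides, each as the data set optimised it on its own) for the amino member, 8.4 kcal/mol, is higher than that for the hydroxy member, 4.8 kcal/mol.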